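In the drawn reaction `C[C:5](=[CH2:8])/[CH:6]=[C:7](/F)[CH3:3]>>C/[C:5]([CH3:8])=[CH:6]/[C:7](F)=[CH2:3]`, C5 bears a methyl group and the methylene end C8, while C7 bears a fluorine and the methyl carbon C3. C6 carries one hydrogen and links C5 to C7, so the five carbons C8, C5, C6, C7 and C3 form an open chain. H3 sits on C3 on the left side of the reaction and on C8 on the right side. The H3-C8 bond forms and the H3-C3 bond breaks. C3-C7 rises to a double bond, C6-C5 rises to a double bond, C7-C6 drops to a single bond and C5-C8 drops to a single bond. In the product, C5 carries two methyl groups, and C7 carries the fluorine and the new methylene end C3.

The step drawn here, read from left to right, is a [1,5]-sigmatropic hydrogen shift.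

From the structures one would expect the cost of the step to lie in a carbon-hydrogen bond that breaks with only partial compensation from the forming bond. The forecaster expected the fluorine on C7 and the methyl group on C5 to change the barrier only slightly. The forecaster reasoned that the alkene at C5 would gain stability from its substitution, but a fluorine on a terminal alkene would be slightly less favourable. It expected the two effects to nearly cancel, with a slight downhill bias.

The first question is how high the saddle point stands. Here, unless the sentence names something else, read every energy as electronic energy at ωB97M-V/def2-TZVP on geometries from B3LYP-D3(BJ)/def2-SVP in the gas phase and every barrier as measured from the reactant at its lowest located minimum. The climb comes out as a barrier of 38.0 kcal/mol above the reactant at its lowest located minimum, in electronic energy at ωB97M-V/def2-TZVP//B3LYP-D3(BJ)/def2-SVP in the gas phase. The blind forecast of 36.0 kcal/mol for the barrier in electronic energy above the reactant at its lowest located minimum at ωB97M-V/def2-TZVP//B3LYP-D3(BJ)/def2-SVP in the gas phase turned out 2.0 kcal/mol too low, which counts as a hit.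

The same saddle point carries other numbers in other kinds of energy. With zero-point energy the calculation has a barrier of 34.9 kcal/mol above the reactant at its lowest located minimum, in electronic energy with zero-point energy at ωB97M-V/def2-TZVP//B3LYP-D3(BJ)/def2-SVP in the gas phase. Next comes a barrier of 34.3 kcal/mol above the reactant at its lowest located minimum, in enthalpy at ωB97M-V/def2-TZVP//B3LYP-D3(BJ)/def2-SVP in the gas phase. Free energy then brings a barrier of 35.6 kcal/mol above the reactant at its lowest located minimum, in free energy (harmonic, 1 atm) at ωB97M-V/def2-TZVP//B3LYP-D3(BJ)/def2-SVP in the gas phase.

The treatment of low modes after Grimme places the entropy of each vibration between that of a harmonic oscillator and that of a free rotor, closer to the rotor the softer the vibration, while zero-point energy and enthalpy stay harmonic. That treatment yields a barrier of 35.4 kcal/mol above the reactant at its lowest located minimum, in free energy (low modes after Grimme, 1 atm) at ωB97M-V/def2-TZVP//B3LYP-D3(BJ)/def2-SVP in the gas phase. The standard state is the remaining variable: the harmonic treatment has a barrier of 35.6 kcal/mol above the reactant at its lowest located minimum, in free energy (harmonic, 1 M) at ωB97M-V/def2-TZVP//B3LYP-D3(BJ)/def2-SVP in the gas phase, and the low-mode treatment has a barrier of 35.4 kcal/mol above the reactant at its lowest located minimum, in free energy (low modes after Grimme, 1 M) at ωB97M-V/def2-TZVP//B3LYP-D3(BJ)/def2-SVP in the gas phase.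

Back in electronic energy, the zero of the count can move, and the path's own starting minimum comes with a barrier of 38.6 kcal/mol above the minimum at the reactant end of the path, in electronic energy at ωB97M-V/def2-TZVP//B3LYP-D3(BJ)/def2-SVP in the gas phase.

The step leads to a reaction energy that comes to -0.5 kcal/mol between the reactant and the product, each at its lowest located minimum, in electronic energy at ωB97M-V/def2-TZVP//B3LYP-D3(BJ)/def2-SVP in the gas phase. The blind forecast of -2.0 kcal/mol for the reaction energy in electronic energy between the reactant and the product, each at its lowest located minimum at ωB97M-V/def2-TZVP//B3LYP-D3(BJ)/def2-SVP in the gas phase turned out 1.5 kcal/mol too low, which counts as a hit. The path shows a reaction energy that comes to 0.4 kcal/mol between the minima at the two ends of the path, in electronic energy at ωB97M-V/def2-TZVP//B3LYP-D3(BJ)/def2-SVP in the gas phase. The geometry level gives a reaction energy that comes to 0.2 kcal/mol between the minima at the two ends of the path, in electronic energy at B3LYP-D3(BJ)/def2-SVP in the gas phase.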